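My step is `CCC(=O)[C:4]1=[C:2](C)[CH2:5][S@@:7](=O)[O:6][CH2:3]1>>CCC(=O)[C:4]([C:2](C)=[CH2:5])=[CH2:3].O=[S:7]=[O:6]`. Two bonds have to break: C5-S7 and C3-O6. C5 parts from sulfur, and C3 parts from oxygen. O6 stays on S7, and S7 keeps its other oxygen as well. I look at what remains. C5-C2 rises to a double bond. C4-C3 rises to a double bond. C2-C4 drops to a single bond. O6-S7 gains double-bond character. The reactant's ring has six atoms: C4, C2, C5, S7, O6 and C3. C2 carries the methyl group, and C4 carries the propanoyl group. One side of the arrow shows the diene `[CH2:5]=[C:2](C)[C:4](=[CH2:3])C(=O)CC`, with C5 and C3 as its methylene ends. The same side also shows `O=S=O`.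

The step drawn here, read from left to right, is a retro-hetero-Diels-Alder loss of sulfur dioxide from a sultine to a diene.

At the saddle point the reacting atoms form a ring of six atoms, and the shape is endo. Now I fix where the structures come from. The saddle point and the minima on both sides were optimised at B3LYP-D3(BJ)/def2-SVP. Every other level I use is a single point on those geometries. Then the open questions. How high is the barrier? What does the reaction energy come to? What number does each other level put on them?

Unless something else is named, barriers are counted from the reactant at its lowest located minimum and given in electronic energy, in the gas phase, at B3LYP-D3(BJ)/def2-SVP. I begin at the geometry's own level, where the calculation gives a 16.9 kcal/mol barrier above the reactant at its lowest located minimum, in electronic energy at B3LYP-D3(BJ)/def2-SVP in the gas phase. For the whole step I have a reaction energy that comes to 17.4 kcal/mol between the separate, relaxed molecules of the two sides, in electronic energy at B3LYP-D3(BJ)/def2-SVP in the gas phase.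

Next comes B3LYP-D3(BJ)/def2-TZVP: one functional, another basis set. I count each shift against the geometry's own level. The step now has a 13.0 kcal/mol barrier above the reactant at its lowest located minimum, in electronic energy at B3LYP-D3(BJ)/def2-TZVP//B3LYP-D3(BJ)/def2-SVP in the gas phase. The two sides stand at a reaction energy that comes to 6.4 kcal/mol between the separate, relaxed molecules of the two sides, in electronic energy at B3LYP-D3(BJ)/def2-TZVP//B3LYP-D3(BJ)/def2-SVP in the gas phase. Going from B3LYP-D3(BJ)/def2-SVP to B3LYP-D3(BJ)/def2-TZVP//B3LYP-D3(BJ)/def2-SVP, in electronic energy in the gas phase, lowers the barrier, counted from the reactant at its lowest located minimum, by 3.9 kcal/mol.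

Then I hold on to that basis set and take the other functional, ωB97X-D/def2-TZVP. The same saddle point now carries a 21.2 kcal/mol barrier above the reactant at its lowest located minimum, in electronic energy at ωB97X-D/def2-TZVP//B3LYP-D3(BJ)/def2-SVP in the gas phase. For the two sides I write down a reaction energy that comes to 7.8 kcal/mol between the separate, relaxed molecules of the two sides, in electronic energy at ωB97X-D/def2-TZVP//B3LYP-D3(BJ)/def2-SVP in the gas phase. Going from B3LYP-D3(BJ)/def2-SVP to ωB97X-D/def2-TZVP//B3LYP-D3(BJ)/def2-SVP, in electronic energy in the gas phase, raises the barrier, counted from the reactant at its lowest located minimum, by 4.3 kcal/mol.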